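`N#C[C:9]#[N+:5][O-:4].COC(=O)[C:2](CO)=[CH2:1]`

Let us write the bonds on the board before anything else. Two bonds form: C9-C2 is a new bond between the nitrile oxide carbon and the substituted alkene carbon, and O4-C1 is a new bond between the oxide oxygen and the methylene end. Within the two molecules, C9-N5 drops to a double bond and C2-C1 drops to a single bond. The whole step, with labels, is `N#C[C:9]#[N+:5][O-:4].COC(=O)[C:2](CO)=[CH2:1]>>COC(=O)[C@@:2]1(CO)[C:9](C#N)=[N:5][O:4][CH2:1]1`.

We look at the two molecules. In `N#C[C:9]#[N+:5][O-:4]` the carbon C9 carries a cyano group, N5 has the formal positive charge and O4 the formal negative one. In `[CH2:1]=[C:2](CO)C(=O)OC` the carbon C2 carries both the methyl ester group and the hydroxymethyl group, while C1 has only hydrogens. In the product `COC(=O)[C@:2]1(CO)[CH2:1][O:4][N:5]=[C:9]1C#N` we count a five-membered ring as drawn, and C2 has become a carbon with four different neighbours. At the saddle point the reacting atoms form a ring of five atoms, and the ester carbonyl group is s-trans to the reacting C2-C1 double bond.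

Now we need a convention before we write any energy: the level is B3LYP-D3(BJ)/def2-SVP in the gas phase and the energies are given in electronic energy, unless something else is named; a barrier is counted from the separated molecules. This is also the level at which the saddle point and the minima on both sides were optimised; everything else we write up is a single point on those structures.

What do we want to know? How high is the climb from the two separated molecules? How far does the answer depend on the level we name beside it? And what does the ring closure give back?

We start with the climb, and for it with the saddle point and the minima on both sides kept as optimised at B3LYP-D3(BJ)/def2-SVP, the barrier in electronic energy above the separated molecules in the gas phase comes to 6.8 kcal/mol at B3LYP-D3(BJ)/def2-SVP, 7.1 kcal/mol at PBE0-D3(BJ)/def2-SVP and 10.4 kcal/mol at PBE0-D3(BJ)/def2-TZVP.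

We keep the basis set and change the functional, and here set against B3LYP-D3(BJ)/def2-SVP, PBE0-D3(BJ)/def2-SVP//B3LYP-D3(BJ)/def2-SVP moves the barrier, counted from the separated molecules, by 0.3 kcal/mol, which counts as about the same, both in electronic energy in the gas phase. Next we go on to the triple-zeta single point, where set against B3LYP-D3(BJ)/def2-SVP, PBE0-D3(BJ)/def2-TZVP//B3LYP-D3(BJ)/def2-SVP raises the barrier, counted from the separated molecules, by 3.6 kcal/mol, both in electronic energy in the gas phase.

Then the other side of the step, in the same order of levels. At the geometry's own level we find a reaction energy in electronic energy between the separate, relaxed molecules of the two sides at B3LYP-D3(BJ)/def2-SVP in the gas phase that comes to -41.1 kcal/mol. The second entry on the board is a reaction energy in electronic energy between the separate, relaxed molecules of the two sides at PBE0-D3(BJ)/def2-SVP//B3LYP-D3(BJ)/def2-SVP in the gas phase that comes to -48.1 kcal/mol. The third entry we write beneath it is a reaction energy in electronic energy between the separate, relaxed molecules of the two sides at PBE0-D3(BJ)/def2-TZVP//B3LYP-D3(BJ)/def2-SVP in the gas phase that comes to -45.2 kcal/mol.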